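`O=C[C:3]1=[CH:5][CH2:9][C:4]1=O`

Look at the ring, the way you would on any reaction scheme. The molecule is built on a four-membered ring. C3 carries a formyl group and is joined to C5 by the ring double bond. C5 bears one hydrogen. C9 is a methylene carbon with two hydrogens, and it links C5 to C4. C4 is the ring ketone carbon, doubly bonded to its oxygen, and it closes the ring back onto C3. The aldehyde and the ketone therefore sit close together: the formyl group hangs on C3, and the ketone carbon is the neighbouring ring atom.

The step as drawn is `O=C[C:3]1=[CH:5][CH2:9][C:4]1=O>>O=C[C:3]([CH:5]=[CH2:9])=[C:4]=O`.

The step drawn here, read from left to right, is an electrocyclic ring opening of a cyclobutenone to a vinylketene.

Now compare the two sides atom by atom. The C4-C9 bond breaks. C5-C9 rises to a double bond, C3-C5 drops to a single bond, and C4-C3 rises to a double bond. That is the whole bookkeeping for the carbon skeleton: one bond breaks, none forms, and the other three only change their order. On the right-hand side the formyl group still sits on C3, which now also holds the vinyl group made of C5 and C9. C4 keeps its oxygen and stays attached to C3.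

What might one guess from these drawings alone? The forecaster reasoned that a cyclic shift of electrons would run through one transition state with no intermediate. It expected a smooth profile in a single stage. The forecaster thought that the formyl group on C3 should lower the barrier somewhat. It reasoned that the ring carbonyl beside the breaking bond should ease the opening too. The forecaster judged that the step would be close to thermoneutral, and that the transition state should therefore sit roughly midway.

Turning to the calculation, what follows is electronic energy at B3LYP-D3(BJ)/def2-SVP in the gas phase wherever nothing else is named, with each barrier counted from the minimum at the reactant end of the path. The bond orders are of Wiberg's kind, in the IAO basis.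

The ring bond to keep an eye on is C4-C9. Near the foot of the climb, at 1% of the stretch of the path in which the bonds change the electronic energy at B3LYP-D3(BJ)/def2-SVP in the gas phase is 5.3 kcal/mol above the minimum at the reactant end of the path, with C4-C9 at 1.66 Å (bond order 0.87).

How high is the pass that the molecule has to cross? The calculation finds a barrier of 21.2 kcal/mol in electronic energy above the minimum at the reactant end of the path at B3LYP-D3(BJ)/def2-SVP in the gas phase. Next to it comes a barrier of 24.0 kcal/mol in electronic energy above the minimum at the reactant end of the path at ωB97M-V/def2-TZVP//B3LYP-D3(BJ)/def2-SVP in the gas phase. On the height of this barrier, the blind forecast of 29.0 kcal/mol for the barrier in electronic energy above the minimum at the reactant end of the path at B3LYP-D3(BJ)/def2-SVP in the gas phase lies 7.8 kcal/mol over the calculated value.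

Where along the way does the top of the pass sit? The transition state comes at 50% of the stretch of the path in which the bonds change. For the breaking bond, C4-C9 reaches half of its change at 49% of that stretch. The blind forecast that the transition state would be central holds: judged by how far the bond changes have come, the transition state is central.

The next thing a chemist asks is whether the path hides a stopping place. For the course of the bond changes, the forecast that the path would run in one stage holds: along the path the bonds change in one stage.

Past the top, the same ring bond deserves a second look: at 74% of the stretch of the path in which the bonds change the electronic energy at B3LYP-D3(BJ)/def2-SVP in the gas phase is 14.7 kcal/mol above the minimum at the reactant end of the path, with C4-C9 at 2.22 Å (bond order 0.22). The point at 74% of that stretch is not the path's end: its energy stands 25.6 kcal/mol above the minimum at the product end of the path. The step has a -10.9 kcal/mol reaction energy in electronic energy between the minima at the two ends of the path at B3LYP-D3(BJ)/def2-SVP in the gas phase. At this level and between these minima, the step is more downhill than the forecaster's guess of close to thermoneutral.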